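Which bonds have to be made and broken when `C[S@:5](=[O:3])[CH2:2][CH2:7]c1cccc(F)c1>>C[S:5][OH:3].Fc1cccc([CH:7]=[CH2:2])c1` runs from left to right, and how does its barrier stand at two kinds of calculation? The step drawn here, read from left to right, is a sulfoxide syn elimination.

Let us take the bonds one at a time. H7-O3 has to form: H7 is a hydrogen on C7, and O3 is the oxygen on the sulfur S5. H7-C7 has to break, and C2-S5 has to break as well. C7-C2, a single bond on the left, rises to a double bond on the right, and S5-O3 drops from a double bond to a single bond.

Now look at the molecule on the left. S5 carries three groups as drawn: a methyl group, the oxygen O3 and the methylene carbon C2. The drawing also gives S5 a defined configuration. C2 bears two hydrogens and is joined to C7. C7 is a second methylene carbon, and it bears H7, one further hydrogen and a benzene ring. That ring has one fluorine, which stands meta to the ring carbon joined to C7. The fluorine and the methyl group keep their places on both sides of the arrow.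

Two molecules stand on the right. In the small one, O3 now bears the former H7, and S5 keeps its methyl group and is no longer drawn as a stereocentre. The other is an alkene with a new double bond between C2 and C7: C2 is a terminal methylene end, and C7 bears one hydrogen and the fluorinated ring.

Geometries from B3LYP-D3(BJ)/def2-SVP; on them electronic energies in the gas phase, barriers from the reactant at its lowest located minimum. This step's barrier reads 22.5 kcal/mol at B3LYP/def2-SVP and 23.3 kcal/mol at B3LYP-D3(BJ)/def2-SVP, a move by +0.8 kcal/mol. For that change the class's median is +0.7 kcal/mol over 48 steps computed alike; eight of ten lie between -0.3 kcal/mol and +1.4 kcal/mol; this step lies inside that span. For a next step of this class computed alike: add the class's median to the barrier at B3LYP/def2-SVP and allow for 1.0 kcal/mol: in eight of ten or more of these steps the sum lay that near the barrier at B3LYP-D3(BJ)/def2-SVP. For this step the sum is 23.2 kcal/mol and the barrier at B3LYP-D3(BJ)/def2-SVP 23.3 kcal/mol: 0.1 kcal/mol apart, within the allowance; with nothing added the two barriers lie 0.8 kcal/mol apart; this step is itself among the 48 steps counted. B3LYP-D3(BJ)/def2-SVP puts this step's barrier too low: on the same geometries ωB97M-V/def2-TZVP gives 34.1 kcal/mol.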